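Look at `[BH3-:5][NH3+:4].Fc1cccc([CH:1]=[O:6])c1>>[BH2:5][NH2:4].Fc1cccc([CH2:1][OH:6])c1`: H4-O6 and H5-C1 have to be made, H4-N4 and B5-H5 have to be broken. As drawn, from left to right, this step is a transfer of two hydrogens from an amine borane to a carbonyl group. What do you have on the left? The amine borane, `[BH3-:5][NH3+:4]`, is a skeleton of two heavy atoms: B5 joined to N4, with three hydrogens on each. As drawn, B5 carries a formal negative charge and N4 a formal positive one. Two of those six hydrogens take part, H5 on B5 and H4 on N4, and the other four stay where they are. The partner, `[O:6]=[CH:1]c1cccc(F)c1`, is an aldehyde on a benzene ring. And what sits at the reacting atoms there? C1 carries one hydrogen, a ring carbon, and O6 through a double bond, while O6 has no other neighbour. The benzene ring has six carbon atoms. One of them carries fluorine, another carries the aldehyde group, and one ring carbon stands between those two. Now read the change at the carbonyl group: H5 arrives at C1, H4 arrives at O6, and C1-O6 drops to a single bond. What is new on the right? In `[OH:6][CH2:1]c1cccc(F)c1`, a primary alcohol, C1 bears two hydrogens and O6 bears one. In `[BH2:5][NH2:4]`, B5 and N4 bear two hydrogens each, and you see no formal charges left on them as drawn. Geometries from B3LYP-D3(BJ)/def2-SVP; on them electronic energies in the gas phase, barriers from the complex of the two partners. From the separated molecules this step's barrier at B3LYP-D3(BJ)/def2-SVP reads 0.8 kcal/mol; they first bind to a complex 12.6 kcal/mol below them, and from that complex the barriers here are counted. Keep basis-set superposition in mind: with a double-zeta basis, partners that sit close use each other's basis functions, so the complex and the saddle point both come out a few kcal/mol too low relative to the separated molecules. 13.4 kcal/mol at B3LYP-D3(BJ)/def2-SVP, 14.4 kcal/mol at B3LYP-D3(BJ)/def2-TZVP: this step's barrier moves by +1.0 kcal/mol between the two. For that change the class's median is +1.4 kcal/mol over 155 steps computed alike; eight of ten lie between +0.7 kcal/mol and +1.9 kcal/mol; this step lies inside that span. A next step of this class computed alike: its barrier at B3LYP-D3(BJ)/def2-SVP plus the class's median, give or take 0.7 kcal/mol, is what to expect at B3LYP-D3(BJ)/def2-TZVP: it held in eight of ten or more of these steps. This step's own sum, 14.8 kcal/mol, misses its barrier at B3LYP-D3(BJ)/def2-TZVP by 0.4 kcal/mol: within the allowance; taken as it is, the barrier at B3LYP-D3(BJ)/def2-SVP misses that at B3LYP-D3(BJ)/def2-TZVP by 1.0 kcal/mol; this step is itself among the 155 steps counted.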